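I begin with the drawing: `c12ccccc2S(=O)(N(c2c[c:1]c(N(C[CH:6]=[CH2:8])C(=O)c3cnccc3)cc2)S1(=O)=O)=O>>c1c(N2S(=O)(=O)c3ccccc3S2(=O)=O)c[c:1]2[C@H:6]([CH2:8])CN(c2c1)C(=O)c1cccnc1`. C1 is a benzene ring carbon and carries the radical. The ring carbon beside it bears the amide nitrogen. That nitrogen also carries the allyl group, and its carbonyl carries a pyridine ring. A methylene joins the nitrogen to C6, and C8 is the terminal methylene of the double bond. Across the benzene ring, para to the amide nitrogen, sits the nitrogen of a cyclic disulfonimide. I list the changes. One bond forms: C6-C1. C8-C6 falls to a single bond, and the product is drawn with the radical on C8.

The drawing shows a closure of a five-membered ring by an aryl radical on an allyl group.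

What would the structures lead one to expect? The forecaster reasoned that an aryl radical is very reactive. It reasoned that trading the weak pi bond for a strong bond should make the step strongly exothermic. It expected an early transition state with a long forming bond. The forecaster judged such closures extremely fast. It reasoned that lost rotational freedom should add to the electronic barrier in free energy.

I go to the transition state and ask about the forming bond. The computed structure shows C6-C1 of length 2.31 Å at the saddle. The guess of 2.32 Å for C6-C1 is 0.01 Å longer than the calculated value.

Now the alkene bond. I compare three structures: C8-C6 measuring 1.33 Å at the path's reactant end, C8-C6 measuring 1.34 Å at the saddle point and C8-C6 measuring 1.48 Å at the product end. The product also has C6-C1 at 1.52 Å at the product end.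

Next I need energies. Behind the geometries and energies stands the neural network potential OrbMol v2. The scale is gas-phase free energy (1 atm, 298 K, low modes after Grimme), from the starting minimum. How high is the step? The climb comes out as a barrier of 2.2 kcal/mol. The blind forecast of 6.5 kcal/mol for the barrier lies 4.3 kcal/mol over the calculated value. One question remains, the balance of the step. I write down a reaction energy of -35.2 kcal/mol, between the path's two minima. The path started from a single starting conformer. The potential mimics ωB97M-V/def2-TZVPD.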